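On seeing `[H]/N=[CH:6]/[CH2:7][C:5](=O)O`, the forecaster thought of a four-centre fragmentation. The drawn structures give the outline. H6 sits on the imine carbon C6, C6 is joined to the methylene carbon C7, and C7 carries the carboxyl carbon C5. In the products, `N=[C:6]=[CH2:7]` and `O=[CH:5]O`, H6 has moved to the carboxyl carbon. The whole change reads `[H]/N=[CH:6]/[CH2:7][C:5](=O)O>>N=[C:6]=[CH2:7].O=[CH:5]O`.

The forecaster pictured H6, C6, C7 and C5 as a tight four-membered loop. It reasoned that the hydrogen would travel much like a hydride toward the carboxyl carbon. To the forecaster this was a geometrically poor arrangement, in which the hydrogen could not approach its new partner along a good line. It thought that the orbitals meant to become the cumulated double bonds would be forced into an awkward, nearly perpendicular position. The forecaster judged that nothing in the molecule would help much, and it assumed that the imine nitrogen and the carboxyl oxygen would give only weak support. The barrier was therefore expected to be very high. The forecaster argued that the products would lie well above the starting acid, so the transition state should come late. It expected the carbon-carbon bond to the carboxyl group to be considerably stretched at that point. The new bond to hydrogen should by then be fairly short, with the hydrogen expected closer to its destination than to its origin.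

Now to the optimised saddle point, where the reacting atoms form a ring of four atoms. The vibration that carries the molecule over the top has a single imaginary frequency of 872i cm-1, and in it C6-H6 makes up 68% of the stretching of the three forming and breaking bonds in the imaginary mode. The hydrogen comes up for inspection at once. In the starting acid the calculation has a C6-H6 distance of 1.11 Å at the reactant end of the path. At the top of the path the geometry shows a C6-H6 distance of 1.90 Å at the transition state and a C5-H6 distance of 1.26 Å. On the new bond to hydrogen, the forecast of 1.38 Å for C5-H6 came out 0.12 Å too long, which counts as a hit.

The next bond to ask about is the link between the methylene carbon and the carboxyl carbon. It starts from a C7-C5 distance of 1.52 Å at the reactant end of the path. The saddle point has a C7-C5 distance of 1.62 Å at the transition state. The forecast of 2.05 Å for C7-C5 came out 0.43 Å too long.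

How far has each bond come in terms of bonding? A word on definitions: charges are IAO charges and bond orders are Wiberg bond orders in the IAO basis, at B3LYP-D3(BJ)/def2-SVP. For the hydrogen at its old carbon, C6-H6 has made 84% of its change in bond order at the transition state, and at its new carbon, C5-H6 has made 74% of its change in bond order. For the carbon skeleton, C7-C5 has made 18% of its change in bond order. The sequence is stated by the path itself: along the path C6-H6 changes before C7-C5, and along the path C5-H6 changes before C7-C5. The overall measure is that on average the three forming and breaking bonds stand at 59% of their change in bond order at the transition state. As to where the saddle point lies between the two ends, the blind forecast that the transition state would be late does not hold: this is a central transition state.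

The charges tell how the hydrogen travels. The analysis assigns a charge of 0.10 e on H6 at the reactant end of the path and a charge of -0.04 e on H6 at the transition state. The carbon it leaves carries a charge of 0.06 e on C6 at the reactant end of the path and a charge of 0.34 e on C6 at the transition state.

That leaves the energies, and for these what follows is electronic energy at ωB97M-V/def2-TZVP on geometries from B3LYP-D3(BJ)/def2-SVP in the gas phase wherever nothing else is named, with each barrier counted from the minimum at the reactant end of the path. Between the acid and the two fragments the calculation finds a reaction energy of 28.5 kcal/mol in electronic energy between the minima at the two ends of the path at ωB97M-V/def2-TZVP//B3LYP-D3(BJ)/def2-SVP in the gas phase. The climb to the four-membered ring is a barrier in electronic energy above the minimum at the reactant end of the path at ωB97M-V/def2-TZVP//B3LYP-D3(BJ)/def2-SVP in the gas phase that comes to 92.6 kcal/mol. For that height, the blind forecast of 70.0 kcal/mol for the barrier in electronic energy above the minimum at the reactant end of the path at ωB97M-V/def2-TZVP//B3LYP-D3(BJ)/def2-SVP in the gas phase came out 22.6 kcal/mol too low.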